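In `C[C:1]1=[C:2](C)C[CH2:3][C:7]1=O>>C[C:1](=[C:7]=O)[C:2]1(C)C[CH2:3]1`, what does it take to form C3-C2 and break C3-C7, and how high is the barrier?

The class of this step gathers steps that start from one molecule, drawn from two public data sets and recomputed at one level, in each of which, as here, a carbon-carbon bond forms, a carbon-carbon bond breaks, a carbon-carbon single bond becomes a double bond and a carbon-carbon double bond becomes a single bond. In the steps of one class the same bonds change and the same ones share an atom; the members have at most 10 non-hydrogen atoms.

Let us read the reactant carefully. It is a cyclopentenone, a five-membered ring of C1, C2, an unlabelled methylene carbon, C3 and C7. C7 is the carbonyl carbon, doubly bonded to its oxygen and joined to C1 and C3. C1 and C2 share the ring's carbon-carbon double bond, and each of them bears a methyl group. C3 is a methylene carbon, bonded to C7 and to the unlabelled methylene, which is bonded in turn to C2.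

Now the changes. C3-C7 breaks and C3-C2 forms, while C7-C1 rises to a double bond and C1-C2 drops to a single bond. At the saddle point, the reacting atoms C1, C2, C3 and C7 form a ring of four atoms.

The product is a ketene attached to a cyclopropane. The new three-membered ring holds C2, C3 and the unlabelled methylene. C2 bears a methyl group and C1 outside that ring, and C3 is a ring methylene. C1 bears a methyl group, C2 and a double bond to C7, and C7 is doubly bonded to both C1 and its oxygen.

The two barriers told here count from the minimum at the reactant end of the path; in this class one molecule passes through the saddle point; all at B3LYP-D3(BJ)/def2-SVP, geometries and harmonic frequencies too, as an ideal gas at 298.15 K and 1 atm. The Gibbs free energy of activation is the electronic barrier plus the changes in zero-point energy and thermal enthalpy, plus the entropy term, which is minus the temperature times the change in entropy. For this step the calculation gives 83.4 kcal/mol in electronic energy and 80.9 kcal/mol in free energy: its correction is -2.5 kcal/mol. Counted over 812 of the class's steps, the correction has a median of -2.1 kcal/mol; the middle four fifths reach from -3.8 kcal/mol to -0.1 kcal/mol; the step told here lies inside that range. For a further step of the class: its electronic barrier less 2.1 kcal/mol, margin 2.0 kcal/mol: enough in at least four of five counted steps. Tried on this step: 83.4 kcal/mol with 2.1 kcal/mol taken off comes to 81.3 kcal/mol; the calculation gives 80.9 kcal/mol: 0.4 kcal/mol off, inside the margin.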